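How high is the barrier of the step `C(=O)(Nc1cc(c([c:7]c1)OC[CH:2]=[CH2:6])Cl)Nc1sc2c(ccc(F)c2)n1>>N(c1c[c:7]2[CH2:6][CH:2]COc2c(Cl)c1)C(Nc1nc2c(s1)cc(F)cc2)=O`, and how long is the forming bond at its transition state?

In the reactant, C7 is the ring carbon that carries the unpaired electron, and it stands next to the ring carbon bearing the allyloxy oxygen. That oxygen is linked through a methylene group to C2, and C2 is double-bonded to the terminal methylene carbon C6. The chlorine sits on the ring carbon at the other side of the oxygen-bearing carbon. One bond forms, C6-C7, and C6-C2 turns into a single bond, which leaves the unpaired electron on C2 in the product. The step is an attack of an aryl radical on an allyl group that closes a six-membered ring.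

The forecaster reasoned that an aryl radical would be very reactive and that a strong carbon-carbon bond would form while only a pi bond would be lost. It expected a small intrinsic barrier and an early transition state from this. The forecaster reasoned that the short tether would have to bend and expected this to add to the barrier. The forecaster expected the forming C6-C7 bond to remain long. It thought the tether might pull that bond slightly shorter than in an open addition.

Now the geometries. In the reactant the calculation returns C6-C2 measuring 1.32 Å in the path's first minimum. The optimised transition state has C6-C7 measuring 2.33 Å in the transition structure and C6-C2 at 1.34 Å at the transition state. The guess of 2.30 Å for C6-C7 lay 0.03 Å too short. The product structure has a C6-C7 length of 1.51 Å at the path's product end and C6-C2 at 1.48 Å at the end of the path.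

Next comes the energy. Both geometries and energies were produced by OrbMol v2, a neural network potential. Gas-phase electronic energy is meant, counted from the starting minimum. The step has a barrier of 6.9 kcal/mol. The blind forecast of 8.0 kcal/mol for the barrier came out 1.1 kcal/mol too high. For the step as a whole, the computation yields a reaction energy of -38.8 kcal/mol from one end of the path to the other. The barrier is that of one starting conformer. The potential approximates ωB97M-V with def2-TZVPD.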